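Look at the step as drawn with me: `CO[C:5]1=[C:3](C(C)(C)C)[CH2:2][S:7](=O)(=O)[CH2:1]1>>CO[C:5]([C:3](C(C)(C)C)=[CH2:2])=[CH2:1].O=[S:7]=O`. What sits around the reacting atoms? The reactant has a ring of five atoms: C1, C2, C3, C5 and S7. S7 carries two oxygens and is bonded to the two methylene carbons, C1 and C2. C1 is bonded to C5, which carries the methoxy group. C2 is bonded to C3, which carries the tert-butyl group. C3 and C5 share the ring's double bond.

What has to change? C2-S7 breaks, C1-S7 breaks, C2-C3 rises to a double bond, C5-C1 rises to a double bond, and C3-C5 drops to a single bond. As drawn, from left to right, this step is a cheletropic loss of sulfur dioxide from a 3-sulfolene to a diene.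

The saddle point and the minima on both sides were optimised at B3LYP-D3(BJ)/def2-SVP, and every other level here is a single point on those geometries. So two questions are open. How high is the barrier, and how far does its number differ from level to level?

What follows is electronic energy at B3LYP-D3(BJ)/def2-SVP in the gas phase wherever nothing else is named, with each barrier counted from the reactant at its lowest located minimum. The calculation finds a 17.6 kcal/mol barrier in electronic energy above the reactant at its lowest located minimum at B3LYP-D3(BJ)/def2-SVP in the gas phase. Beside it stands a reaction energy of 6.8 kcal/mol in electronic energy between the separate, relaxed molecules of the two sides at B3LYP-D3(BJ)/def2-SVP in the gas phase.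

What does a new basis set alone do? Keep the name of the functional and take the next level. The step now has a 20.3 kcal/mol barrier in electronic energy above the reactant at its lowest located minimum at B3LYP-D3(BJ)/6-31G(d)//B3LYP-D3(BJ)/def2-SVP in the gas phase. With it comes a reaction energy of 11.1 kcal/mol in electronic energy between the separate, relaxed molecules of the two sides at B3LYP-D3(BJ)/6-31G(d)//B3LYP-D3(BJ)/def2-SVP in the gas phase. In electronic energy in the gas phase, the change from B3LYP-D3(BJ)/def2-SVP to B3LYP-D3(BJ)/6-31G(d)//B3LYP-D3(BJ)/def2-SVP raises the barrier, counted from the reactant at its lowest located minimum, by 2.8 kcal/mol.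

And a new functional alone? Return to the basis set of the geometry's level and change the functional. Here you get a 24.2 kcal/mol barrier in electronic energy above the reactant at its lowest located minimum at PBE0-D3(BJ)/def2-SVP//B3LYP-D3(BJ)/def2-SVP in the gas phase. The two sides stand at a reaction energy of 18.5 kcal/mol in electronic energy between the separate, relaxed molecules of the two sides at PBE0-D3(BJ)/def2-SVP//B3LYP-D3(BJ)/def2-SVP in the gas phase. In electronic energy in the gas phase, the change from B3LYP-D3(BJ)/def2-SVP to PBE0-D3(BJ)/def2-SVP//B3LYP-D3(BJ)/def2-SVP raises the barrier, counted from the reactant at its lowest located minimum, by 6.6 kcal/mol.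

Three levels remain, and they share one basis set. The first of them gives a 30.0 kcal/mol barrier in electronic energy above the reactant at its lowest located minimum at M06-2X/def2-TZVP//B3LYP-D3(BJ)/def2-SVP in the gas phase, along with a reaction energy of 14.9 kcal/mol in electronic energy between the separate, relaxed molecules of the two sides at M06-2X/def2-TZVP//B3LYP-D3(BJ)/def2-SVP in the gas phase. In electronic energy in the gas phase, the change from B3LYP-D3(BJ)/def2-SVP to M06-2X/def2-TZVP//B3LYP-D3(BJ)/def2-SVP raises the barrier, counted from the reactant at its lowest located minimum, by 12.4 kcal/mol.

The second gives a 32.0 kcal/mol barrier in electronic energy above the reactant at its lowest located minimum at ωB97X-D/def2-TZVP//B3LYP-D3(BJ)/def2-SVP in the gas phase, along with a reaction energy of 16.2 kcal/mol in electronic energy between the separate, relaxed molecules of the two sides at ωB97X-D/def2-TZVP//B3LYP-D3(BJ)/def2-SVP in the gas phase. In electronic energy in the gas phase, the change from B3LYP-D3(BJ)/def2-SVP to ωB97X-D/def2-TZVP//B3LYP-D3(BJ)/def2-SVP raises the barrier, counted from the reactant at its lowest located minimum, by 14.4 kcal/mol.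

The third gives a 31.8 kcal/mol barrier in electronic energy above the reactant at its lowest located minimum at ωB97M-V/def2-TZVP//B3LYP-D3(BJ)/def2-SVP in the gas phase, along with a reaction energy of 15.5 kcal/mol in electronic energy between the separate, relaxed molecules of the two sides at ωB97M-V/def2-TZVP//B3LYP-D3(BJ)/def2-SVP in the gas phase. In electronic energy in the gas phase, the change from B3LYP-D3(BJ)/def2-SVP to ωB97M-V/def2-TZVP//B3LYP-D3(BJ)/def2-SVP raises the barrier, counted from the reactant at its lowest located minimum, by 14.2 kcal/mol.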